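What the forecaster could see is what a chemist sees on a scheme: the structures, the two bonds that change, the level and the medium. It could see no number from the calculation. The scheme is this: `c1cc2c(cccc2)c(C[N:9]([C@]([C@@H]2CCC(C)=CC2)(CCC=C(C)C)C)CCC[CH2:2][Br:6])c1>>C1=C(C)CC[C@@H]([C@@]([N+:9]2(Cc3cccc4ccccc34)[CH2:2]CCC2)(CCC=C(C)C)C)C1.[Br-:6]`.

The reactant has a neutral nitrogen, N9, with three carbon groups on it: a naphthylmethyl group, a carbon bearing a methyl group, a cyclohexenyl ring and an alkenyl chain, and a bromobutyl chain with Br6 on its terminal carbon C2. In the product N9-C2 has formed and C2-Br6 has broken. The product is a cation with a five-membered ring, and bromide stands apart. The drawing shows a ring closure in which an amine drives out bromide from its own chain.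

The forecaster reasoned that nothing would shelter the developing charges in the gas phase, since a neutral molecule would have to separate into a cation and a bromide ion. It expected bromide as a leaving group and an open primary carbon to help. It thought the large groups on the nitrogen would be pressed together as that atom became four-coordinate, and it expected this to raise the barrier. Against that, the forecaster argued that the nitrogen and the large polarizable framework would ease the charge separation. It judged that these effects would largely offset each other. For the geometry, the forecaster pictured the carbon-bromine bond as strongly stretched, with substantial ionic character. It expected the new bond to the nitrogen to be fairly advanced but longer than a normal ammonium bond. It thought the groups on the nitrogen might keep that distance slightly longer than in a simple amine.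

OrbMol v2 (a neural network potential) gave the energies and geometries. The measure is gas-phase electronic energy, from the starting minimum.

The climb to the saddle point is the number a chemist wants to see, and here the step has a barrier that comes to 31.1 kcal/mol. The blind forecast of 23.0 kcal/mol for the barrier proved 8.1 kcal/mol too low. For the balance of the whole step, next comes a reaction energy of 11.0 kcal/mol from the first minimum to the last, with the products still together as an ion pair. The path was traced from a single starting conformer.

Now the two changing bonds. GFN2-xTB yielded the bond orders, of Wiberg's kind. The saddle point carries an N9-C2 bond order of 0.35 in the transition state and a C2-Br6 bond order of 0.52.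

For the bond to bromine, the reactant has C2-Br6 at 1.95 Å at the path's start. The saddle point has C2-Br6 measuring 2.55 Å at the saddle point. The forecast of 2.60 Å for C2-Br6 came out 0.05 Å too long.

For the ring bond, the product has N9-C2 of length 1.54 Å at the path's product end. The saddle point has N9-C2 of length 2.05 Å at the saddle. The guess of 2.03 Å for N9-C2 proved 0.02 Å too short. The potential aims to copy ωB97M-V/def2-TZVPD. The reaction energy is uphill only because nothing solvates the ions in the gas phase: in a polar solvent such a ring closure runs downhill, to the ammonium salt.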